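`C/[CH:5]=[CH:3]/[CH:8]=[CH2:6].C[C:9]#[C:7]C#N>>C[C@@H:5]1[CH:3]=[CH:8][CH2:6][C:7](C#N)=[C:9]1C`

`c1csc(/[CH:5]=[CH:3]/[CH:8]=[CH2:6])c1.C[C:9]#[C:7]C#N>>C[C:9]1=[C:7](C#N)[CH2:6][CH:8]=[CH:3][C@@H:5]1c1cccs1`

The two reactions drawn here belong to one class: read from left to right, each is a Diels-Alder reaction with an alkyne as the dienophile.

Both reactions share the same alkyne and the same four-carbon diene chain. The alkyne carries a cyano group on C7 and a methyl group on C9, and its triple bond is C7-C9. The diene chain runs C6, C8, C3, C5, with a methylene end at C6 and a substituted end at C5. In the methyl member and the 2-thienyl member alike, two bonds form: C6-C7 joins the methylene end to the cyano-bearing alkyne carbon, and C5-C9 joins the substituted end to the methyl-bearing alkyne carbon. No bond breaks outright. C3-C5 and C6-C8, double in the diene, are single in the product; C8-C3, single in the diene, is double in the product; C7-C9 is triple in the alkyne and double in the product. The one group that differs stands on C5: a methyl group in the methyl member, and a thiophene ring bonded through the carbon next to its sulfur in the 2-thienyl member. C5 gains a bond in the reaction, so this group sits directly on a reacting atom. Each product is a six-membered carbon ring with ring double bonds C8-C3 and C7-C9, a ring methylene at C6, and a stereocentre at C5 bearing the group.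

Both levels use one set of geometries, optimised at B3LYP-D3(BJ)/def2-SVP; the barriers are given in electronic energy, in the gas phase; the two barriers have the same kind of zero: the separated molecules; a gap is called only where it is larger than 1.0 kcal/mol.

For the methyl member the barrier at B3LYP-D3(BJ)/def2-SVP is 18.7 kcal/mol, for the 2-thienyl member it is 16.6 kcal/mol, a gap of 2.1 kcal/mol with the 2-thienyl member as the lower.

The methyl member comes to a barrier of 21.0 kcal/mol at B3LYP-D3(BJ)/def2-TZVP, the 2-thienyl member to one of 19.3 kcal/mol; the gap is 1.7 kcal/mol, and the lower barrier is the 2-thienyl member's.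

From B3LYP-D3(BJ)/def2-SVP to B3LYP-D3(BJ)/def2-TZVP the methyl member's barrier moves by +2.3 kcal/mol and the 2-thienyl member's by +2.7 kcal/mol; the gap, the 2-thienyl member's barrier less the methyl member's, goes from -2.1 kcal/mol to -1.7 kcal/mol: a move of 0.4 kcal/mol.

Taking the counted pairs of the class together, 215 pairs of 239 reactions, barriers move by 2.5 kcal/mol in the median, gaps by 0.2 kcal/mol, each taken without its sign; in eight of ten pairs the gap moves by 0.5 kcal/mol at most; 138 of the pairs have a gap that is called at B3LYP-D3(BJ)/def2-SVP: at B3LYP-D3(BJ)/def2-TZVP the order is kept in 124 of these, turned round in none and too close to call in 14; the class's count takes in this pair too.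

Should a further pair of this class come up, the gap at B3LYP-D3(BJ)/def2-TZVP is estimated as the gap at B3LYP-D3(BJ)/def2-SVP, plus or minus 0.5 kcal/mol in eight cases of ten; a barrier by itself moves by 2.5 kcal/mol in the median, at least twice as far as a gap (0.2 kcal/mol); these numbers leave aside how near either level comes to the truth.

Here the gap moves by 0.4 kcal/mol, which is within the allowance of 0.5 kcal/mol; the order of the two holds, with the 2-thienyl member the lower at B3LYP-D3(BJ)/def2-SVP as at B3LYP-D3(BJ)/def2-TZVP.

How often such an estimate holds was counted on some computed cases of the class; for further cases it may hold less often.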